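In `COC(=O)[C:9](/[CH:3]=[N:6]/c1ccccc1Cl)=[N+:1]=[N-:4]>>COC(=O)[c:9]1[cH:3][n:6](-c2ccccc2Cl)[n:4][n:1]1`, a methyl ester group sits on C9, a hydrogen on C3 and an ortho-chlorophenyl group on N6. As drawn, from left to right, this step is a ring closure of an alpha-diazoimine to a 1,2,3-triazole. The reactant is an open chain with no ring among its reacting atoms. C9 carries the ester group, is joined to C3 by a single bond and is doubly bonded to N1, and N1 is doubly bonded to N4. These two nitrogens make up the diazo unit: N1 bears the formal positive charge and N4, the terminal nitrogen, bears the formal negative charge. C3 is doubly bonded to N6, and this pair is the imine unit. Five atoms therefore stand in a row, N6, C3, C9, N1 and N4, and the two ends of that row, N6 and N4, are not bonded to each other in the reactant. A bond between these two ends closes a ring. N6-N4 forms, and it is the one new bond between atoms that were not joined in the reactant. C3-C9 gains double-bond character. N6-C3 drops to a single bond, and so does C9-N1. N1 and N4 remain bonded to each other. No atom leaves and no group moves to another atom: the ester group stays on C9, the hydrogen on C3 and the aryl group on N6, which now also bears N4. The product is a neutral five-membered ring of three nitrogens and two carbons, with no formal charges left. Gas phase, electronic energies, barriers from the reactant at its lowest located minimum; the geometries come from B3LYP-D3(BJ)/def2-SVP. -2.2 kcal/mol: by so much this step's barrier moves from M06-2X/def2-TZVP, 12.6 kcal/mol, to ωB97M-V/def2-TZVP, 10.4 kcal/mol. For that change the class's median is -2.4 kcal/mol over 64 steps computed alike; eight of ten lie between -3.0 kcal/mol and -1.9 kcal/mol; this step lies inside that span. The barrier at M06-2X/def2-TZVP with the class's median added came within 0.6 kcal/mol of the barrier at ωB97M-V/def2-TZVP in eight of ten or more of these steps: allow for as much on a next step of the class. For this step the sum is 10.2 kcal/mol and the barrier at ωB97M-V/def2-TZVP 10.4 kcal/mol: 0.2 kcal/mol apart, within the allowance.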